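`c1cc([C:8]([CH:9]=[C:5]=[O:3])=[O:7])ccn1.C[C:6]#[CH:10]>>C[c:6]1[c:5](=[O:3])[cH:9][c:8](-c2ccncc2)[o:7][cH:10]1`

`FC(F)(F)[C:8]([CH:9]=[C:5]=[O:3])=[O:7].C[C:6]#[CH:10]>>C[c:6]1[c:5](=[O:3])[cH:9][c:8](C(F)(F)F)[o:7][cH:10]1`

Each of the two reactions drawn here, read from left to right, is a [4+2] cycloaddition of an alpha-oxoketene with an alkyne to a 4H-pyran-4-one.

The 4-pyridyl member and the trifluoromethyl member share one reacting core. Propyne carries a methyl group on C6 and a hydrogen on C10, and these two carbons are joined by a triple bond. The other molecule holds a ketene unit, with C9 double-bonded to C5 and C5 double-bonded to O3. C9 is also bonded to the carbonyl carbon C8, whose oxygen is O7. The chain O7, C8, C9, C5 offers its two ends to the two carbons of the alkyne. Two bonds form, O7-C10 and C5-C6, and no bond breaks. Within the chain, C8-C9 rises to a double bond, while O7-C8 and C9-C5 each drop to a single bond; C10-C6 becomes a double bond. The one group that is changed sits on C8: a pyridine ring attached through the carbon opposite its nitrogen in the 4-pyridyl member, a carbon bearing three fluorines in the trifluoromethyl member. C8 forms neither new bond and stands next to O7, an atom that gains one. Each product is a six-membered ring with one ring oxygen. Around it run C6, C5, C9, C8, O7 and C10, with the methyl group on C6, the carbonyl oxygen O3 on C5 and the changed group on C8.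

Which barrier is the lower is said only for gaps over 1.0 kcal/mol; both members' barriers are counted from the separated molecules; the numbers compared are electronic energies in the gas phase; both levels are asked on one set of geometries, optimised at B3LYP-D3(BJ)/def2-SVP.

The 4-pyridyl member's barrier stands at 16.0 kcal/mol and the trifluoromethyl member's at 14.6 kcal/mol at B3LYP-D3(BJ)/def2-SVP, a gap of 1.4 kcal/mol with the trifluoromethyl member as the lower.

For the 4-pyridyl member the barrier at ωB97M-V/def2-TZVP is 24.2 kcal/mol, for the trifluoromethyl member it is 22.8 kcal/mol, a gap of 1.4 kcal/mol with the trifluoromethyl member as the lower.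

Going from B3LYP-D3(BJ)/def2-SVP to ωB97M-V/def2-TZVP, the barrier of the 4-pyridyl member moves by +8.2 kcal/mol, that of the trifluoromethyl member by +8.2 kcal/mol: taken as the trifluoromethyl member's barrier less the 4-pyridyl member's, the gap is -1.4 kcal/mol before the change and after, no move to the tenth.

Over 299 counted pairs, made of 216 reactions of this class, 7.6 kcal/mol is the median size of a barrier's move and 0.5 kcal/mol that of a gap's; eight of ten gaps move by 0.9 kcal/mol or less; where the gap is called at B3LYP-D3(BJ)/def2-SVP, in 196 pairs, the order holds at ωB97M-V/def2-TZVP in 168, turns in none and is too close to call in 28; this pair is one of those counted.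

Turning to a further pair of the class, carry the gap over from B3LYP-D3(BJ)/def2-SVP to ωB97M-V/def2-TZVP unchanged and allow 0.9 kcal/mol, which covers eight cases of ten; a barrier by itself moves by 7.6 kcal/mol in the median, at least twice as far as a gap (0.5 kcal/mol); the 0.9 kcal/mol comes from the spread of the gaps' moves and holds nothing of the error of either level.

This pair's own move of the gap, 0.0 kcal/mol, lies within the 0.9 kcal/mol of eight in ten; the trifluoromethyl member has the lower barrier at B3LYP-D3(BJ)/def2-SVP and at ωB97M-V/def2-TZVP alike: the order holds.

How often such an estimate holds was counted on some computed cases of the class; for further cases it may hold less often.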